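Begin with what the forecaster could see, and what not. It had the structures of the reactants and the product and the list of bonds that change, and it had no number from any calculation. You have the same view now: `[N-:3]=[N+:1]=[O:5].C=CC(=O)OC[CH:6]=[CH2:9]>>C=CC(=O)OC[C@H:6]1[O:5][N:1]=[N:3][CH2:9]1`. As drawn, from left to right, this step is a 1,3-dipolar cycloaddition of nitrous oxide to an alkene. Partner A is `[N-:3]=[N+:1]=[O:5]`, which bears N1, N3 and O5, and partner B is `[CH2:9]=[CH:6]COC(=O)C=C`, which bears C6 and C9.

Read the drawing with me. What has to happen? O5 must bond to C6 and N3 must bond to C9, so two bonds form and a ring of five atoms closes, made of C6, O5, N1, N3 and C9. In the same step C6-C9 drops to a single bond, and so does O5-N1. The other carbon-carbon double bond of partner B, the one next to the carbonyl group, is drawn alike on both sides.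

How high should this climb be? The forecaster reasoned that partner A would be a reluctant dipole. It expected a very strong nitrogen-nitrogen linkage and a poor nucleophile at the oxygen end. It thought the molecule would have little tendency to bend into the geometry the ring needs. The forecaster concluded that the barrier would stand well above those of ordinary dipoles.

And the lengths at the saddle point? The forecaster reasoned that the nitrogen end would be the stronger attacker and would go for the terminal carbon C9. That contact should be the shorter one. It expected the oxygen end to be the weaker partner at C6, and that O5-C6 would stay clearly the longer of the two.

Where on the path should the saddle point sit? The forecaster pictured a dipole that would have to bend strongly and an alkene that would have to pyramidalize before the new bonds gained strength. It concluded that the saddle point should sit near the middle of the path.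

Now the calculation. Take the frontier orbitals of the two partners. The gap from the HOMO of partner B to the LUMO of partner A at B3LYP-D3(BJ)/def2-SVP, 6.9 eV, is smaller than the gap from the HOMO of partner A to the LUMO of partner B at B3LYP-D3(BJ)/def2-SVP, 8.0 eV.

How high is the barrier? Unless something else is named, barriers are counted from the complex of the two partners and given in electronic energy, in the gas phase, at ωB97M-V/def2-TZVP//B3LYP-D3(BJ)/def2-SVP. Level after level on the same structures (the saddle point and the minima on both sides, from B3LYP-D3(BJ)/def2-SVP), the barrier in electronic energy above the complex of the two partners in the gas phase reads 25.0 kcal/mol at B3LYP-D3(BJ)/def2-SVP, 24.4 kcal/mol at B3LYP/6-31G(d), 25.1 kcal/mol at PBE0-D3(BJ)/def2-SVP, 29.0 kcal/mol at ωB97X-D/def2-SVP and 29.7 kcal/mol at ωB97M-V/def2-TZVP. The blind forecast of 34.0 kcal/mol for the barrier in electronic energy above the complex of the two partners at ωB97M-V/def2-TZVP//B3LYP-D3(BJ)/def2-SVP in the gas phase was 4.3 kcal/mol too high.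

What does the path look like between its two ends? The path has a single stage, and its saddle point has a single imaginary frequency of 450i cm-1. Across the step you get a reaction energy of -11.0 kcal/mol at ωB97M-V/def2-TZVP//B3LYP-D3(BJ)/def2-SVP in the gas phase, in electronic energy, between the minima at the two ends of the path.

Now the geometry. For scale, the product ring has O5-C6 measuring 1.44 Å at the product end of the path and N3-C9 measuring 1.47 Å. Go back to the saddle point and take the oxygen side: the optimised structure has O5-C6 measuring 2.10 Å at the transition state. The forecast of 2.30 Å for O5-C6 was 0.20 Å too long. On the nitrogen side you find N3-C9 measuring 1.99 Å. The forecast of 2.05 Å for N3-C9 was 0.06 Å too long, which counts as a hit.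

Turn to the imaginary mode. O5-C6 makes up 42% of the stretching of the two forming bonds in the imaginary mode, and N3-C9 makes up 58% of the stretching of the two forming bonds in the imaginary mode.

Next, the electrons. By bond order is meant the Wiberg bond order in the IAO basis, by charge the IAO charge, at B3LYP-D3(BJ)/def2-SVP. How far have the two new bonds come at the saddle point? You read an O5-C6 bond order of 0.32 at the transition state and an N3-C9 bond order of 0.45. The same structure carries a C6-C9 bond order of 1.49, an O5-N1 bond order of 1.39 and an N3-N1 bond order of 2.10. O5-C6 has covered 34% of the way to its product bond order, and N3-C9 has covered 46% of the way to its product bond order. The two forming bonds have made 40% of their change in bond order on average, with a synchronicity of 0.86 at the transition state.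

Where, then, does the saddle point sit on the path? The blind forecast that the transition state would be central holds: the transition state is central.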